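`C[C:10]([CH3:2])=[CH:3][N-:9][N+:4]#[C:5]C1OCCO1`

The bonds to be made and broken are H2-C5 and H2-C2 in `C[C:10]([CH3:2])=[CH:3][N-:9][N+:4]#[C:5]C1OCCO1>>C[C:10](=[CH2:2])/[CH:3]=[N:9]\[N:4]=[CH:5]\C1OCCO1`. The step drawn here, read from left to right, is a [1,6] shift of hydrogen from a methyl group, cis to the dipole on the far carbon of the vinyl group, to the nitrile carbon of an N-vinyl nitrile imine, giving an azine. This shift is one of two rival steps of this nitrile imine, and this calculation does not show it to beat the other, ring closure to a 4H-pyrazole. In the reactant, C2 is a methyl carbon on C10, and H2 is one of its three hydrogens. C10 also carries a second methyl group and is double-bonded to C3. C3 bears one hydrogen and is joined to N9, which carries the formal negative charge. N4 carries the formal positive charge and is triple-bonded to C5. C5 bears a five-membered ring with two oxygens, attached through the ring carbon that lies between them, and that carbon bears one hydrogen. H2 passes from C2 to C5, where the product has a carbon with one hydrogen and the ring on it. The product is drawn with no formal charge on any atom, and C2 is now a methylene end. C2-C10 rises to a double bond, C10-C3 drops to a single bond, and C3-N9 rises to a double bond. N4-C5, a triple bond in the reactant, is a double bond in the product. A barrier is counted from the reactant at its lowest located minimum; no structure was relaxed in a solvent model: each such model acts on the gas-phase geometries as they are; every barrier here is an electronic energy at B3LYP-D3(BJ)/def2-SVP. This step has a barrier of 25.7 kcal/mol in the gas phase and one of 25.3 kcal/mol in a conductor-like polarizable continuum model of toluene; the shift with the change of medium is -0.4 kcal/mol. Looking at all 99 counted steps of this class, the shifts centre on a median of -0.3 kcal/mol, with eight of ten inside -0.5 kcal/mol to -0.1 kcal/mol; this step is one of the counted; it lies within that span. With a further step of the class in view, the barrier in the conductor-like model of toluene is estimated as the one in the gas phase less 0.3 kcal/mol, in most cases within 0.2 kcal/mol, the farthest that the span runs from its median; such a margin leaves the continuum model's own error aside; with 0.2 kcal/mol of margin on 0.3 kcal/mol, eight cases of ten share the sign of the shift, while its size runs from -0.5 kcal/mol to -0.1 kcal/mol: which way is settled, how far is not. Carried out on this step, the rule gives 25.7 kcal/mol less 0.3 kcal/mol, that is 25.4 kcal/mol; computed in the conductor-like model of toluene, the barrier is 25.3 kcal/mol, a distance of 0.1 kcal/mol, inside the margin; with nothing taken off the gap would be 0.4 kcal/mol.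

How often such an estimate holds was counted on some computed cases of the class; for further cases it may hold less often.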